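`F[C:7]1=[CH:6]CCC1.CC(C)[C:9](=[O:3])[O:1][OH:4]`

A fluorine sits on C7 and one hydrogen on C6, and these two carbons share the double bond in the reaction as drawn, `F[C:7]1=[CH:6]CCC1.CC(C)[C:9](=[O:3])[O:1][OH:4]>>F[C@@:7]12CCC[C@@H:6]1[O:4]2.CC(C)[C:9]([OH:3])=[O:1]`. The fluorinated molecule on the left is a five-membered ring. In the other molecule, O4 carries H4 and is bonded to O1. O1 sits on C9, which also bears the carbonyl oxygen O3 and an isopropyl group. On the right, O4 is bonded to both C6 and C7, the former H4 sits on O3, and O1 is the carbonyl oxygen on C9. From the drawing, C7-O4, C6-O4 and H4-O3 form, while O4-H4 and O4-O1 break.

The step drawn here, read from left to right, is an epoxidation of an alkene by a peracid (the Prilezhaev reaction).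

What might be expected from these structures alone? The forecaster reasoned that the fluorine on C7 would draw electron density from the double bond. It concluded that the barrier should sit somewhat above that of a plain ring alkene with this reagent. The forecaster thought the isopropyl group on C9 would do little for the peracid. The forecaster reasoned that a weak oxygen-oxygen bond would be traded for strong carbon-oxygen bonds, so the step should be strongly exothermic. The transition state should therefore lie early, with the proton still on O4. The forecaster pictured a path in two stages, with the oxygen transfer first and the move of H4 to O3 in a later stage. The forecaster expected the contact of H4 to O3 to tighten before O4-H4 gave way, so that H4-O3 would lead.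

Now to the calculation. The setting, unless another is named: electronic energy, B3LYP-D3(BJ)/def2-SVP, the gas phase, with a barrier measured from the complex of the two partners. The charges are IAO charges and the bond orders are of Wiberg's kind, in the IAO basis.

Take O4 and the atoms around it: 23% into the stretch of the path in which the bonds change, the electronic energy at B3LYP-D3(BJ)/def2-SVP in the gas phase stands at 15.2 kcal/mol above the complex of the two partners; C7-O4 is 2.26 Å long (bond order 0.14), C6-O4 is 2.23 Å long (0.17), H4-O3 is 1.66 Å long (0.13), O4-H4 is 1.00 Å long (0.73), O4-O1 is 1.70 Å long (0.69).

Where does the transition state lie? 39% of the stretch of the path in which the bonds change lies before the transition state. The blind forecast that the transition state would be early holds: judged by how far the bond changes have come at the transition state, 27% on average (under 40% early, over 60% late), the transition state is early; the per cent of the stretch says where it lies on the way, which is another measure.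

How high is the saddle? The climb comes out as a 26.1 kcal/mol barrier at ωB97M-V/def2-TZVP//B3LYP-D3(BJ)/def2-SVP in the gas phase, in electronic energy, above the complex of the two partners, and next to it stands a 17.2 kcal/mol barrier at B3LYP-D3(BJ)/def2-SVP in the gas phase, in electronic energy, above the complex of the two partners. The blind forecast of 17.0 kcal/mol for the barrier in electronic energy above the complex of the two partners at B3LYP-D3(BJ)/def2-SVP in the gas phase lies 0.2 kcal/mol under the calculated value and counts as a hit.

Do the bonds change together or one after the other? Along the path O4-H4 lags behind O4-O1, and along the path H4-O3 lags behind C6-O4. Take O4-O1 and H4-O3 by their progress: O4-O1 has made half of its change by 40% of the stretch of the path in which the bonds change, and H4-O3 has made half of its change by 78% of that stretch.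

Next, H4 and its two oxygens. The blind forecast that H4-O3 would change before O4-H4 along the path does not hold: along the path H4-O3 and O4-H4 change together.

Turn to H4 between O4 and O3, and to O1: 96% into the stretch of the path in which the bonds change, the electronic energy at B3LYP-D3(BJ)/def2-SVP in the gas phase stands at 29.8 kcal/mol below the complex of the two partners; C7-O4 is 1.63 Å long (bond order 0.78), C6-O4 is 1.57 Å long (0.85), H4-O3 is 1.00 Å long (0.70), O4-H4 is 1.61 Å long (0.16), O4-O1 is 2.31 Å long (0.02).

From the point at 96% of that stretch the energy has 29.3 kcal/mol yet to fall to the minimum at the product end of the path. The calculation gives a -59.1 kcal/mol reaction energy at B3LYP-D3(BJ)/def2-SVP in the gas phase, in electronic energy, between the minima at the two ends of the path.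

How many stages does the path run in? The blind forecast that the path would run in two stages does not hold: the path runs in one stage.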